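Which groups sit on or next to the reacting atoms of `C/[CH:7]=[C:8](\O)C[NH:4][C:6]#N>>C[CH:7]([C:6]#N)[C:8]1(O)C[NH:4]1`? On C7 of the reactant stand a methyl group and a hydrogen. On C8, joined to C7 by the double bond, stand a hydroxyl group and a methylene carbon. That methylene carbon links C8 to N4, which bears a hydrogen and the cyano carbon C6, whose triple bond runs to the terminal nitrogen. In this step a carbon-carbon bond forms, a carbon-nitrogen bond forms, a carbon-nitrogen bond breaks and a carbon-carbon double bond becomes a single bond; the steps of its class, steps that start from one molecule, taken from two public data sets and computed anew, all share this pattern of bonds between the same elements. Of a structure only the changing bonds, and which of them have an atom in common, decide on membership; 10 non-hydrogen atoms is the largest member's size.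

What kind of molecule starts the step? It is a single open-chain enol, with a cyano group on its amine nitrogen.

Which bonds change, and between which atoms? The N4-C6 bond breaks, and the cyano group passes to C7 as the new bond C7-C6 forms. The new bond N4-C8 forms in the same step, and C8-C7 drops to a single bond. At the saddle point the reacting atoms C6, C7, C8 and N4 form a ring of four atoms.

What is new in the product? `C[CH:7]([C:6]#N)[C:8]1(O)C[NH:4]1` holds a three-membered ring made of N4, C8 and the methylene carbon. N4 now bears its hydrogen and its two ring bonds. C8 is a ring carbon bearing the hydroxyl group and C7, and C7 bears the cyano group beside its methyl group and hydrogen.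

Both barriers are electronic energies in the gas phase, counted from the minimum at the reactant end of the path, on geometries from B3LYP-D3(BJ)/def2-SVP. 71.0 kcal/mol at B3LYP/def2-SVP, 69.5 kcal/mol at B3LYP-D3(BJ)/def2-SVP: this step's barrier moves by -1.5 kcal/mol between the two. Over 182 steps of the class, computed alike, that change has a median of -0.7 kcal/mol; its middle eight tenths run from -1.8 kcal/mol to +0.2 kcal/mol: this step lies inside that span. The class's median move, -0.7 kcal/mol, is smaller than the allowance, so it is the allowance that counts; for a next step computed alike expect the barrier at B3LYP-D3(BJ)/def2-SVP within 1.1 kcal/mol of its barrier at B3LYP/def2-SVP plus the class's median: eight of ten or more of the counted steps lay inside. Taken as it is, this step's barrier at B3LYP/def2-SVP misses the one at B3LYP-D3(BJ)/def2-SVP by 1.5 kcal/mol; once the median is added the distance is 0.8 kcal/mol (the sum: 70.3 kcal/mol): within the allowance. This step is itself among the 182 steps counted.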